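The bonds at stake in `Br/[CH:8]=[CH:4]/[CH:5]=[CH2:7].O=C[C:2](F)=[CH2:9]>>O=C[C@@:2]1(F)[CH2:7][CH:5]=[CH:4][C@@H:8](Br)[CH2:9]1` are C7-C2 and C8-C9: two bonds form, and they close a ring of six carbon atoms in the product. C2 carries fluorine and the formyl group, and C8 carries bromine. C7-C5, C4-C8 and C2-C9 drop to a single bond. C5-C4 rises to a double bond. The step drawn here, read from left to right, is a Diels-Alder reaction.

The saddle point of this step and the minima on both sides were optimised at B3LYP-D3(BJ)/def2-SVP in gas phase. At that saddle point the reacting atoms form a ring of six atoms, and the transition state is endo, with the formyl group s-cis to the reacting C2-C9 double bond. Every other level discussed here is a single point on those structures. A review of this case has three questions to put to them. How high is the barrier at each level? What reaction energy does each level give? And how far does each level stand from the geometry's own?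

Energies are given in electronic energy at B3LYP-D3(BJ)/def2-SVP in the gas phase and a barrier is counted from the separated molecules, unless something else is named. For the geometry's own level, the calculation gives a barrier of 10.8 kcal/mol in electronic energy above the separated molecules at B3LYP-D3(BJ)/def2-SVP in the gas phase. The single points come next, one functional after another. The first of them yields a barrier of 10.4 kcal/mol in electronic energy above the separated molecules at B3LYP-D3(BJ)/6-31G(d)//B3LYP-D3(BJ)/def2-SVP in the gas phase. A change of basis set brings a barrier of 14.3 kcal/mol in electronic energy above the separated molecules at B3LYP-D3(BJ)/def2-TZVP//B3LYP-D3(BJ)/def2-SVP in the gas phase. The second functional starts with a barrier of 13.7 kcal/mol in electronic energy above the separated molecules at M06-2X/6-31G(d)//B3LYP-D3(BJ)/def2-SVP in the gas phase. Its other basis set gives a barrier of 16.9 kcal/mol in electronic energy above the separated molecules at M06-2X/def2-TZVP//B3LYP-D3(BJ)/def2-SVP in the gas phase. The remaining single point returns a barrier of 9.2 kcal/mol in electronic energy above the separated molecules at PBE0-D3(BJ)/def2-SVP//B3LYP-D3(BJ)/def2-SVP in the gas phase.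

Now the two ends of the path, in the same order. The geometry's own level gives a reaction energy that comes to -47.5 kcal/mol in electronic energy between the separate, relaxed molecules of the two sides at B3LYP-D3(BJ)/def2-SVP in the gas phase. The first single point supplies a reaction energy that comes to -48.2 kcal/mol in electronic energy between the separate, relaxed molecules of the two sides at B3LYP-D3(BJ)/6-31G(d)//B3LYP-D3(BJ)/def2-SVP in the gas phase. The change of basis set brings a reaction energy that comes to -41.4 kcal/mol in electronic energy between the separate, relaxed molecules of the two sides at B3LYP-D3(BJ)/def2-TZVP//B3LYP-D3(BJ)/def2-SVP in the gas phase. The second functional starts with a reaction energy that comes to -53.7 kcal/mol in electronic energy between the separate, relaxed molecules of the two sides at M06-2X/6-31G(d)//B3LYP-D3(BJ)/def2-SVP in the gas phase. Its other basis set yields a reaction energy that comes to -48.0 kcal/mol in electronic energy between the separate, relaxed molecules of the two sides at M06-2X/def2-TZVP//B3LYP-D3(BJ)/def2-SVP in the gas phase. The remaining single point returns a reaction energy that comes to -56.6 kcal/mol in electronic energy between the separate, relaxed molecules of the two sides at PBE0-D3(BJ)/def2-SVP//B3LYP-D3(BJ)/def2-SVP in the gas phase.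

That leaves the distance of each level from the geometry's own, taken for the barrier. In the first case, going from B3LYP-D3(BJ)/def2-SVP to B3LYP-D3(BJ)/6-31G(d)//B3LYP-D3(BJ)/def2-SVP, in electronic energy in the gas phase, moves the barrier, counted from the separated molecules, by 0.4 kcal/mol: the two values count as about the same. With the change of basis set, going from B3LYP-D3(BJ)/def2-SVP to B3LYP-D3(BJ)/def2-TZVP//B3LYP-D3(BJ)/def2-SVP, in electronic energy in the gas phase, raises the barrier, counted from the separated molecules, by 3.5 kcal/mol. Turning to the second functional, going from B3LYP-D3(BJ)/def2-SVP to M06-2X/6-31G(d)//B3LYP-D3(BJ)/def2-SVP, in electronic energy in the gas phase, raises the barrier, counted from the separated molecules, by 2.9 kcal/mol. With its other basis set, going from B3LYP-D3(BJ)/def2-SVP to M06-2X/def2-TZVP//B3LYP-D3(BJ)/def2-SVP, in electronic energy in the gas phase, raises the barrier, counted from the separated molecules, by 6.1 kcal/mol. For the remaining level, going from B3LYP-D3(BJ)/def2-SVP to PBE0-D3(BJ)/def2-SVP//B3LYP-D3(BJ)/def2-SVP, in electronic energy in the gas phase, lowers the barrier, counted from the separated molecules, by 1.6 kcal/mol.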